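`COc1ccc(/[CH:1]=[CH:5]\[CH2:9][N:8]=[N+:4]=[N-:6])cc1>>COc1ccc([C@@H:1]([CH:5]=[CH2:9])[N:6]=[N+:4]=[N-:8])cc1`

`CC(C)(C)/[CH:1]=[CH:5]\[CH2:9][N:8]=[N+:4]=[N-:6]>>CC(C)(C)[C@H:1]([CH:5]=[CH2:9])[N:6]=[N+:4]=[N-:8]`

One class holds both reactions shown: taken from left to right as drawn, either one is a [3,3]-sigmatropic shift of an allylic azide (Winstein rearrangement).

Both reactions work on the same three-carbon chain, C1, C5 and C9, and the same three nitrogens, N8, N4 and N6. On the left-hand side of the 4-methoxyphenyl member and of the tert-butyl member, C1 and C5 carry the double bond, and the azide hangs on the methylene carbon C9 through N8, with N6 as its outer nitrogen. On the right-hand side of each member, C5 and C9 form a vinyl group with C9 as its methylene end, and the azide hangs on C1 through N6, with N8 as its outer nitrogen. The bond changes are the same in both members. The N6-C1 bond is new on the right-hand side, and the N8-C9 bond is gone. C5-C1 drops to a single bond, and C9-C5 rises to a double bond. The one group that differs is the group on C1: 4-methoxyphenyl in the one member, tert-butyl in the other. On both sides of each reaction it sits directly on C1, an atom whose bonds change. In the 4-methoxyphenyl member, the methoxy group stands para to the ring carbon bonded to C1.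

Reaction energies are ranked with their signs, the more negative being the lower, and not ranked at 1.0 kcal/mol or less apart; the four reaction energies are electronic energies, computed at B3LYP-D3(BJ)/def2-SVP; the four numbers rest on the structures optimised in the gas phase; right-hand side less left-hand side, taken between the reactant and the product, each at its lowest located minimum: that is either member's reaction energy.

Taken in the gas phase, the reaction energy is 2.9 kcal/mol in the 4-methoxyphenyl member's case and -3.2 kcal/mol in the tert-butyl member's; the difference comes to 6.1 kcal/mol, and the lower value belongs to the tert-butyl member.

In a conductor-like polarizable continuum model of acetonitrile, 2.8 kcal/mol is computed as the reaction energy of the 4-methoxyphenyl member, -2.9 kcal/mol as that of the tert-butyl member; the tert-butyl member's reaction energy is the lower of the two, by 5.7 kcal/mol.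

The difference, the tert-butyl member's reaction energy less the 4-methoxyphenyl member's, is itself a reaction energy: that of a formal exchange, the tert-butyl member's reaction run forwards and the 4-methoxyphenyl member's run backwards.

The 4-methoxyphenyl member's reaction energy shifts by -0.1 kcal/mol between the gas phase and the conductor-like model of acetonitrile; the tert-butyl member's shifts by +0.3 kcal/mol; the difference reads -6.1 kcal/mol in the gas phase and -5.7 kcal/mol in the conductor-like model of acetonitrile and so changes by 0.4 kcal/mol.

Within the class (72 counted pairs from 51 reactions), the median shift of a reaction energy is 0.6 kcal/mol in size, the median change of a difference 0.6 kcal/mol; eight in ten differences change by 1.5 kcal/mol or less; a lower member can be named in the gas phase in 52 pairs: in the conductor-like model of acetonitrile the same member is lower in 50, the other in none, and the call is too close in 2; this pair is one of the pairs counted for the class.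

Looking ahead to the next pair of this class, carry the difference in the gas phase over unchanged; eight times out of ten the difference in the conductor-like model of acetonitrile lies within 1.5 kcal/mol of that; the ranking is kept in 50 of 52 ranked pairs; here the difference is no steadier than a single reaction energy, whose median shift is 0.6 kcal/mol against 0.6 kcal/mol; the counts compare one setting with the other and give no verdict on the continuum model.

This pair's own difference changes by 0.4 kcal/mol between the two settings, within the rule's 1.5 kcal/mol; and the tert-butyl member keeps the lower reaction energy from the gas phase to the conductor-like model of acetonitrile.

How often such an estimate holds was counted on some computed cases of the class; for further cases it may hold less often.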